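What exactly changes between the two molecules on the left of this step and the single molecule on the right?

Start with the groups at the reacting atoms, as the reaction is drawn: `O=S(=O)(c1ccccc1)[N:7]=[N+:6]=[N-:9].CC(=O)[C:3]#[CH:5]>>CC(=O)[c:3]1[n:9][n:6][n:7](S(=O)(=O)c2ccccc2)[cH:5]1`.

The step drawn here, read from left to right, is a 1,3-dipolar cycloaddition of an azide to an alkyne.

The azide is a chain of three nitrogens. N7 stands at one end of the chain and is bonded to a sulfur atom. That sulfur carries two doubly bonded oxygens and a phenyl ring, and the whole unit is a benzenesulfonyl group. N6, in the middle of the chain, has a formal positive charge. N9, at the free end, has a formal negative charge and carries no substituent.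

The alkyne has its triple bond between C3 and C5. C5 carries one hydrogen. C3 carries an acetyl group, a carbonyl carbon with a methyl group on it.

The product is one molecule, a triazole with a ring of five atoms: three nitrogens and two carbons. Two bonds are new on this side. N7-C5 forms, joining the sulfonyl-bearing nitrogen to the hydrogen-bearing carbon. N9-C3 forms, joining the free end of the azide to the acetyl-bearing carbon. No drawn bond is gone. C5-C3, a triple bond in the alkyne, is now a ring bond, and N7-N6 and N6-N9, each drawn double in the azide, are ring bonds too. The product is drawn with no formal charges on N6 or N9. In the ring, C5 with its hydrogen lies between N7 and C3.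

The comparison is of electronic energies in the gas phase; a reaction energy is the difference between the separate, relaxed molecules of the two sides; the geometries come from B3LYP-D3(BJ)/def2-SVP and stay the same at both levels.

This step's reaction energy is -67.2 kcal/mol at B3LYP/def2-SVP and -73.3 kcal/mol at B3LYP-D3(BJ)/def2-SVP: a shift of -6.1 kcal/mol.

Within the class, over 427 counted steps, the shift has a median of -6.7 kcal/mol, eight of ten from -8.2 kcal/mol to -5.3 kcal/mol; among those counted, this step lies inside that span.

For a further step of this class, the estimate of the reaction energy at B3LYP-D3(BJ)/def2-SVP is the value at B3LYP/def2-SVP less 6.7 kcal/mol; 1.5 kcal/mol is the margin, that span's farthest reach from its median; the margin tells how well the one level can stand in for the other in this class, not how accurate either is.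

Applied to this step, the rule turns -67.2 kcal/mol into -73.9 kcal/mol (less 6.7 kcal/mol), where B3LYP-D3(BJ)/def2-SVP gives -73.3 kcal/mol, 0.6 kcal/mol away, inside the margin.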